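`C[C@@H:9]1C[C:1](=O)[CH2:2][C:4]1=O`

Reading this as a bench chemist, I start with the bonds. C9-C1 forms, while C9-C4 breaks and C2-C1 breaks. The C2-C4 bond rises to a double bond. The starting material is `C[C@@H:9]1C[C:1](=O)[CH2:2][C:4]1=O`, a five-membered ring with two ketone groups and a methyl group on C9. C2 is the methylene between the two carbonyl carbons C1 and C4, and C9 is bonded to C4. Cutting the ring on either side of the C2 and C4 pair releases that pair as `C=C=O`. What remains of the ring closes through C9 and C1 to the three-membered ketone `C[C@@H]1CC1=O`. The whole change is written `C[C@@H:9]1C[C:1](=O)[CH2:2][C:4]1=O>>O=[C:4]=[CH2:2].C[C@@H:9]1C[C:1]1=O`.

At the saddle point the reacting atoms C1, C2, C4 and C9 form a ring of four atoms. The saddle point and the minima on both sides of it were optimised at B3LYP-D3(BJ)/def2-SVP in the gas phase, and the other levels are single points on those geometries.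

How high is the climb to this saddle point? What does the step cost from end to end? How does each number differ from level to level?

A word on bookkeeping comes before any energy: barriers are counted from the minimum at the reactant end of the path; unless something else is named they are given in electronic energy, in the gas phase, at B3LYP-D3(BJ)/def2-SVP. The geometry's own level yields a barrier of 96.5 kcal/mol in electronic energy above the minimum at the reactant end of the path at B3LYP-D3(BJ)/def2-SVP in the gas phase. For the whole step the same level has a reaction energy in electronic energy between the minima at the two ends of the path at B3LYP-D3(BJ)/def2-SVP in the gas phase that comes to 61.0 kcal/mol.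

Next comes the same functional and basis set with the dispersion correction left off. Here the calculation finds a barrier of 96.5 kcal/mol in electronic energy above the minimum at the reactant end of the path at B3LYP/def2-SVP//B3LYP-D3(BJ)/def2-SVP in the gas phase. As for the shift, in electronic energy in the gas phase, the change from B3LYP-D3(BJ)/def2-SVP to B3LYP/def2-SVP//B3LYP-D3(BJ)/def2-SVP moves the barrier, counted from the minimum at the reactant end of the path, by 0.0 kcal/mol, which counts as about the same. End to end, the single points come out with a reaction energy in electronic energy between the minima at the two ends of the path at B3LYP/def2-SVP//B3LYP-D3(BJ)/def2-SVP in the gas phase that comes to 58.3 kcal/mol.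

The remaining level differs in both functional and basis set. Its single points put the saddle point at a barrier of 96.4 kcal/mol in electronic energy above the minimum at the reactant end of the path at ωB97M-V/def2-TZVP//B3LYP-D3(BJ)/def2-SVP in the gas phase. The step as a whole has a reaction energy in electronic energy between the minima at the two ends of the path at ωB97M-V/def2-TZVP//B3LYP-D3(BJ)/def2-SVP in the gas phase that comes to 62.1 kcal/mol. Against the geometry's own level, in electronic energy in the gas phase, the change from B3LYP-D3(BJ)/def2-SVP to ωB97M-V/def2-TZVP//B3LYP-D3(BJ)/def2-SVP moves the barrier, counted from the minimum at the reactant end of the path, by 0.1 kcal/mol, which counts as about the same.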